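The forecaster could see the drawn structures and the bonds that change, and it could see no number from the calculation. The reaction as drawn is `c1(C)ccc(OCc2nn3c([n:2]c(=S)nc3C)s2)c(C)c1.O=C(NC)[CH2:4][Cl:3]>>N(C)C(=O)[CH2:4][n+:2]1c2n(c(nc1=S)C)nc(COc1ccc(C)cc1C)s2.[Cl-:3]`.

The step is a halide displacement at carbon by the ring nitrogen of a pyridine-type heteroarene.

What do the structures show? The substrate has a five-membered ring holding sulfur, fused to a six-membered ring holding N2. N2 is bonded to the carbon that carries the thione sulfur and to a ring fusion carbon. In the chloroacetamide, C4 stands between the amide carbonyl and Cl3. The N2-C4 bond forms and the C4-Cl3 bond breaks. In the product N2 carries C4 and a formal positive charge, and Cl3 stands apart as chloride.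

What could be reasoned from this alone? The forecaster reasoned that two neutral molecules would separate charge on forming a cation and chloride. It thought this separation would cost energy. The forecaster argued that the amide carbonyl should activate C4. The forecaster judged N2 a weak nucleophile in an electron-poor fused ring. The forecaster inferred a single figure for the barrier from these points. The forecaster pictured an ion-pair-like transition state. It expected C4-Cl3 to be stretched there and N2-C4 to be fairly well formed.

What is the barrier? OrbMol v2 (a neural network potential) gave both energies and geometries. The measure is gas-phase free energy (low modes after Grimme, 1 atm and 298 K), from the two partners' complex, if nothing else is said. The computation shows a 38.9 kcal/mol barrier. The blind guess of 30.0 kcal/mol for the barrier came out 8.9 kcal/mol too low. The path started from a single initial conformer.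

How far have the two changing bonds come? GFN2-xTB provided charges and Wiberg bond orders. The optimised saddle structure has a bond order of 0.45 for N2-C4 at the saddle point beside a bond order of 0.40 for C4-Cl3.

Take the bond to chlorine. The computed structures have C4-Cl3 measuring 1.79 Å at the path's start and a C4-Cl3 distance of 2.42 Å at the transition state. The guess of 2.35 Å for C4-Cl3 lay 0.07 Å too short.

The bond to nitrogen comes next. Here the computed structures have N2-C4 measuring 1.47 Å at the path's end and an N2-C4 distance of 1.87 Å at the saddle. The guess of 1.97 Å for N2-C4 was 0.10 Å too long. The potential approximates ωB97M-V/def2-TZVPD.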